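The structures of `C/[C:2]([C:3](F)=[CH2:7])=[CH:1]/[CH3:8]>>C/[C:2](=[C:3](\F)[CH3:7])[CH:1]=[CH2:8]` place a fluorine on C3 and a methyl group on C2, on neighbouring carbons of the chain that runs from C8 to C7. The hydrogen H8 sits on C8, a methyl carbon joined to C1, and C1 is doubly bound to C2. At the other end of the chain, C7 is a methylene carbon doubly bound to C3, the carbon that bears the fluorine. As drawn, H8-C8 breaks and H8-C7 forms. C8-C1 and C2-C3 each rise to a double bond, while C1-C2 and C3-C7 each drop to a single bond. C7 thus becomes a methyl carbon and C8 a methylene end.

As drawn, from left to right, this step is a [1,5]-sigmatropic hydrogen shift.

The forecaster pictured the chain from C8 to C7 as one delocalized framework. It reasoned that H8-C8 and H8-C7 belonged to the two ends of that framework, so a concerted and close to synchronous shift should result. One would expect neither bond change to lead the other and the path to pass through a single transition state. The forecaster argued that the bridging geometry was intrinsically symmetric, and it judged the transition state central. The forecaster thought that the alkyl substitution and the fluorine would lower the barrier of a shift in an open-chain diene only modestly.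

The path itself comes next. Unless the sentence names something else, read every energy as electronic energy at B3LYP-D3(BJ)/def2-SVP in the gas phase and every barrier as measured from the minimum at the reactant end of the path. In what follows, by bond order is meant the Wiberg bond order in the IAO basis, by charge the IAO charge. The overall shape of the path is the natural place to begin. The blind forecast that the path would run in one stage holds: the path runs in one stage.

Where along the way does the transition state lie? The transition state is reached at 49% of the stretch of the path in which the bonds change. The hydrogen H8 is the atom to look at here: the point at 49% of the stretch of the path in which the bonds change has an electronic energy at B3LYP-D3(BJ)/def2-SVP in the gas phase of 33.7 kcal/mol above the minimum at the reactant end of the path, with 1.44 Å for H8-C7 (bond order 0.46), 1.43 Å for H8-C8 (0.46).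

How do H8-C8 and H8-C7 keep pace with each other? The blind forecast that the two bonds would change together along the path holds: along the path H8-C8 and H8-C7 change together. H8-C8 reaches half of its change at 48% of the stretch of the path in which the bonds change, while H8-C7 reaches half of its change at 50% of that stretch. Concerning the character of the saddle point, the blind forecast that the transition state would be central holds: at the transition state the two forming and breaking bonds stand, on average, at 50% of their change in bond order; under 40% counts as early and over 60% as late, so it is central; the per cent of the stretch measures something else, the place on the way.

The climb to this saddle point comes out as a 38.0 kcal/mol barrier at ωB97M-V/def2-TZVP//B3LYP-D3(BJ)/def2-SVP in the gas phase, in electronic energy, above the minimum at the reactant end of the path. Beside it stands a 33.7 kcal/mol barrier at B3LYP-D3(BJ)/def2-SVP in the gas phase, in electronic energy, above the minimum at the reactant end of the path. The blind forecast of 34.0 kcal/mol for the barrier in electronic energy above the minimum at the reactant end of the path at B3LYP-D3(BJ)/def2-SVP in the gas phase turned out 0.3 kcal/mol too high, which counts as a hit.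

Then the bond to look at is H8-C7: the point at 96% of the stretch of the path in which the bonds change has an electronic energy at B3LYP-D3(BJ)/def2-SVP in the gas phase of 14.3 kcal/mol above the minimum at the reactant end of the path, with 1.11 Å for H8-C7 (bond order 0.89), 2.03 Å for H8-C8 (0.05). At 96% of that stretch the path is not yet at its end: the energy there lies 14.8 kcal/mol above the minimum at the product end of the path. The calculation gives a reaction energy of -0.5 kcal/mol at B3LYP-D3(BJ)/def2-SVP in the gas phase, in electronic energy, between the minima at the two ends of the path.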